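What changes in this step, and how far does its barrier depend on the kind of calculation behind it?

Start with the groups on and next to the reacting atoms in the reaction as drawn: `C[C:2](=O)[O:7]/[C:3](C)=[CH:9]\[C:4](C)=[N:1]\c1ccncc1>>C[C:2](=O)[N:1](c1ccncc1)/[C:4](C)=[CH:9]\[C:3](C)=[O:7]`.

The step drawn here, read from left to right, is a 1,5-shift of an acyl group from oxygen to nitrogen.

On the left, C2 is the carbonyl carbon of an acetyl group: it carries a methyl group and a doubly bonded oxygen, and its remaining bond goes to O7. O7 is bonded to C3. C3 bears a methyl group and stands in a double bond to C9, a carbon with a single hydrogen. The double bond between C3 and C9 is drawn with O7 and C4 on the same side. C9 is joined by a single bond to C4, which bears a second methyl group and stands in a double bond to N1. N1 carries a pyridine ring, attached through the ring carbon opposite the ring nitrogen. The reactant is an enol ester and an imine in one molecule, with the acetyl group at one end of the five-atom chain O7, C3, C9, C4, N1.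

The acetyl group changes its partner: N1-C2 forms and O7-C2 breaks. Along the chain, C3-O7 rises to a double bond, C9-C3 drops to a single bond, C4-C9 rises to a double bond, and N1-C4 drops to a single bond. No bond of the pyridine ring changes, and the methyl groups on C3 and C4 stay where they are.

The product has a ketone at C3, and N1 now bears three groups: the acetyl group, the pyridine ring and C4. The double bond between C4 and C9 is drawn with N1 and C3 on the same side.

Electronic energies in the gas phase, barriers from the reactant at its lowest located minimum; both levels on geometries from B3LYP-D3(BJ)/def2-SVP.

From B3LYP/def2-SVP to B3LYP-D3(BJ)/def2-SVP this step's barrier goes from 10.0 kcal/mol to 8.5 kcal/mol: by -1.5 kcal/mol.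

Of its class 96 steps are computed alike: for them that move has a median of -2.5 kcal/mol, and eight of ten lie between -4.8 kcal/mol and -0.6 kcal/mol: this step lies inside that span.

A next step of this class computed alike: its barrier at B3LYP/def2-SVP plus the class's median, give or take 2.3 kcal/mol, is what to expect at B3LYP-D3(BJ)/def2-SVP: it held in eight of ten or more of these steps.

For this step too the sum came within the allowance: 7.5 kcal/mol, 1.0 kcal/mol from its barrier at B3LYP-D3(BJ)/def2-SVP; with nothing added the two barriers lie 1.5 kcal/mol apart; this step is one of the 96 steps counted.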